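We begin at the reactant end of the path, with the molecule as drawn on the board, and read across to the other side: `Clc1c[n:1][c:6]([N:3]=[N+:7]=[N-:2])cn1>>Clc1c[n:1]2[n:2][n:7][n:3][c:6]2cn1`. As drawn, from left to right, this step is an azide-tetrazole ring closure.

On the left stands a six-membered ring that holds two nitrogens, with chlorine on one of its carbons. C6 is a ring carbon and carries the azide chain. That chain runs N3, N7, N2: N3 is the atom bonded to C6, N7 is the middle atom and N2 is the terminal atom. N1 is a ring nitrogen, bonded directly to C6. The ring nitrogen N1 and the chain atom N3 are therefore both neighbours of C6.

On the right, N1 is bonded to N2. N1-N2 is the new bond of the drawing. The right side has a five-membered ring fused to the six-membered ring, and the chlorine stays on its carbon. We also mark C6-N3 and N7-N2 on the board. By bond order is meant the Wiberg bond order in the IAO basis, by charge the IAO charge. Along the path the computed order of C6-N3 goes up, and that of N7-N2 goes down.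

Now we walk the path, and the energies need a common footing. Barriers are counted from the minimum at the reactant end of the path; unless something else is named they are given in electronic energy, in the gas phase, at B3LYP-D3(BJ)/def2-SVP. The path runs in one stage. We keep our eyes on the atoms N1 and N2, the pair that the new bond joins. On that bond, at 24% of the stretch of the path in which the bonds change the electronic energy at B3LYP-D3(BJ)/def2-SVP in the gas phase is 20.2 kcal/mol above the minimum at the reactant end of the path, with N1-N2 at 2.20 Å (bond order 0.22).

Where does the transition state lie? The transition state lies at 52% of the stretch of the path in which the bonds change. How far has the bond change come there? Judged by how far the bond change has come at the transition state, 40% (under 40% early, over 60% late), the transition state is central; the per cent of the stretch says where it lies on the way, which is another measure. And how high is that saddle point? The climb comes out as a 23.2 kcal/mol barrier in electronic energy above the minimum at the reactant end of the path at B3LYP-D3(BJ)/def2-SVP in the gas phase. Beside it we set a 22.2 kcal/mol barrier in electronic energy above the minimum at the reactant end of the path at ωB97M-V/def2-TZVP//B3LYP-D3(BJ)/def2-SVP in the gas phase.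

Where along the stretch does N1-N2 reach half of its change? N1-N2 reaches half of its change at 61% of the stretch of the path in which the bonds change.

We return to the atoms N1 and N2. Along N1-N2, at 99% of the stretch of the path in which the bonds change the electronic energy at B3LYP-D3(BJ)/def2-SVP in the gas phase is 9.5 kcal/mol above the minimum at the reactant end of the path, with N1-N2 at 1.41 Å (bond order 1.14). At 99% of that stretch the path is not yet at its end: the energy there lies 4.0 kcal/mol above the minimum at the product end of the path. The calculation finds a reaction energy in electronic energy between the minima at the two ends of the path at B3LYP-D3(BJ)/def2-SVP in the gas phase that comes to 5.5 kcal/mol.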